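The bonds to be made and broken, named by their labelled atoms, are read from the reaction as drawn, `C/[CH:3]=[CH:6]/[CH-:1][N+:2](c1cccc(C(F)(F)F)c1)=[CH2:7]>>C[C@H:3]1[CH2:7][N:2](c2cccc(C(F)(F)F)c2)[CH:1]=[CH:6]1`. As drawn, from left to right, this step is a 1,5-electrocyclisation of a C-vinyl azomethine ylide. The reactant is an open chain that carries two formal charges of opposite sign, positive on N2 and negative on C1, and is neutral overall. C3 bears a methyl group and one hydrogen and is joined to C6 by a double bond; across that double bond, the methyl group and C1 are drawn trans. C6 and C1 each bear one hydrogen and are joined by a single bond. C1 is bonded to N2, and N2 is doubly bonded to C7, a methylene carbon. N2 also bears a phenyl ring with a trifluoromethyl group in the meta position. The product is a five-membered ring made up of C3, C7, N2, C1 and C6, and it carries no formal charges. The one new bond is C7-C3, which closes that ring; no pair of atoms bonded in the reactant is parted in the product. C6-C3 drops to a single bond, N2-C7 drops to a single bond, and C1-C6 rises to a double bond. C3 is now a stereocentre, with its methyl group, its hydrogen, C6 and C7 as the four substituents, and the product is drawn with one defined configuration. By reaction energy is meant the difference between the reactant and the product, each at its lowest located minimum; one set of geometries, optimised at B3LYP-D3(BJ)/def2-SVP, serves both levels; the energies are electronic, in the gas phase. From B3LYP-D3(BJ)/def2-SVP to B3LYP-D3(BJ)/def2-TZVP this step's reaction energy goes from -43.1 kcal/mol to -40.4 kcal/mol; that is a shift of +2.7 kcal/mol. For this class (169 counted steps), shifts run from +2.3 kcal/mol to +3.8 kcal/mol in eight cases of ten, with a median of +2.8 kcal/mol; among those counted, this step lies inside that span. For a further step in this class, add 2.8 kcal/mol to the value at B3LYP-D3(BJ)/def2-SVP, and the result estimates that step's reaction energy at B3LYP-D3(BJ)/def2-TZVP; 1.0 kcal/mol is the margin (how far that span reaches from its median); the margin tells how well the one level can stand in for the other in this class, not how accurate either is. Worked on this step, -43.1 kcal/mol plus 2.8 kcal/mol makes -40.3 kcal/mol, against -40.4 kcal/mol at B3LYP-D3(BJ)/def2-TZVP; the difference, 0.1 kcal/mol, is inside the margin; the rule aside, 2.7 kcal/mol separates the value at B3LYP-D3(BJ)/def2-SVP from the value at B3LYP-D3(BJ)/def2-TZVP.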